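Two dienes meet the same aldehyde, `CC(C)[CH:9]=[O:8]`, whose carbonyl carbon C9 carries an isopropyl group. In the cyano member the diene is `[CH2:5]=[CH:2]/[CH:6]=[CH:3]/C#N`, and the cyano group sits on C3. In the hydrogen member the diene is `[CH2:5]=[CH:2][CH:6]=[CH2:3]`, and C3 carries a hydrogen in that place. The rest of the diene is the same in both members: C5 is a methylene end, while C2 and C6 each carry one hydrogen.

Where does the change sit relative to the reacting atoms? It stands directly on an atom that takes a new bond. Two bonds form, C5-C9 and C3-O8, and a six-membered ring closes. C2-C6 rises to a double bond. C5-C2, C6-C3 and C9-O8 each drop to a single bond.

What should a cyano group on C3 do to the barrier? The forecaster reasoned that the diene would donate into the empty orbital of the carbonyl group. It reasoned that a cyano group on C3 would drain electron density from the diene and lower its donating orbital. The forecaster expected positive character to build up at C3 and thought the cyano group would destabilize it. The forecaster expected the hydrogen member to have the lower barrier and guessed a size for the gap.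

The level is ωB97M-V/def2-TZVP//B3LYP-D3(BJ)/def2-SVP in the gas phase and the energies are given in electronic energy, unless something else is named; a barrier is counted from the separated molecules. The blind forecast that the hydrogen member would have the lower barrier holds: the barrier in electronic energy above the separated molecules at ωB97M-V/def2-TZVP//B3LYP-D3(BJ)/def2-SVP in the gas phase for the hydrogen member, 27.9 kcal/mol, is lower than that for the cyano member, 29.9 kcal/mol. As to the size of the gap, the blind forecast of 4.0 kcal/mol for the gap by which the hydrogen member would lie below the other, both barriers taken in electronic energy above the separated molecules at ωB97M-V/def2-TZVP//B3LYP-D3(BJ)/def2-SVP in the gas phase, came out 2.0 kcal/mol too large, which counts as a hit. In the calculation, the barrier in electronic energy above the separated molecules at ωB97M-V/def2-TZVP//B3LYP-D3(BJ)/def2-SVP in the gas phase of the cyano member lies 2.0 kcal/mol above that of the hydrogen member.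

What do the two transition states look like? In each member the reacting atoms form a ring of six atoms, on an exo path. How far have C5-C9 and C3-O8 come there? The bond orders are of Wiberg's kind, in the IAO basis, at B3LYP-D3(BJ)/def2-SVP. The two members are about the same in the mean share of their change in bond order that the two forming bonds have made, the share of its change in bond order that C5-C9 has made and the share of its change in bond order that C3-O8 has made, all at the transition state.

How evenly do the bonds change in each member? The synchronicity at the transition state of the cyano member, 0.79, is smaller than that at the transition state of the hydrogen member, 0.88.

Where along the path does the saddle point sit? The transition state is central in both members.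

Where does the step end? The reaction energy in electronic energy between the separate, relaxed molecules of the two sides at ωB97M-V/def2-TZVP//B3LYP-D3(BJ)/def2-SVP in the gas phase for the hydrogen member, -26.7 kcal/mol, is lower than that for the cyano member, -23.4 kcal/mol.

And the barriers at the level of the geometries? The barrier in electronic energy above the separated molecules at B3LYP-D3(BJ)/def2-SVP in the gas phase for the hydrogen member, 22.8 kcal/mol, is lower than that for the cyano member, 25.2 kcal/mol.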